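The 2-thienyl member: `O=[C:1]1[C@H:4]2[CH:10]=[C:8](F)[C@@H:2]([O:9]1)[C:3](c1cccs1)=[CH:6]2>>O=[C:1]=[O:9].F[c:8]1[cH:10][cH:4][cH:6][c:3](-c2cccs2)[cH:2]1`. The hydrogen member: `O=[C:1]1[C@H:4]2[CH:10]=[C:8](F)[C@@H:2]([O:9]1)[CH:3]=[CH:6]2>>O=[C:1]=[O:9].F[c:8]1[cH:10][cH:4][cH:6][cH:3][cH:2]1`. As drawn, from left to right, either reaction is a retro-Diels-Alder loss of carbon dioxide from the bicyclic adduct of a 2-pyrone and an alkyne.

One thing separates the two starting materials: C3 carries a 2-thienyl group in the 2-thienyl member and a hydrogen in the hydrogen member. All the rest of the drawing is the same for both. Each molecule is a bicyclic lactone with two bridgehead carbons, C2 and C4, joined by three bridges of two atoms each. One bridge is C8 and C10, with a double bond between them and a fluorine on C8. Another is C3 and C6, also joined by a double bond. The third is the lactone link, C1 and O9, with C1 bearing the carbonyl oxygen. Reading the arrow, two bonds break, C4-C1 and C2-O9, and no new bond forms between atoms that were apart. C1 departs with its carbonyl oxygen and O9 as carbon dioxide, and O9-C1 rises to a double bond. The six carbons that remain, C2, C3, C6, C4, C10 and C8, make up a benzene ring. The varied group sits on C3, which keeps all its neighbours and stands next to C2, an atom whose bond to O9 breaks. Both reactions give carbon dioxide. The hydrogen member also gives fluorobenzene. The 2-thienyl member gives a fluorobenzene with the thienyl ring on C3, and C2 lies between C3 and the fluorine-bearing C8.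

Either member's barrier starts from the reactant at its lowest located minimum; a gap is called only where it is larger than 1.0 kcal/mol; no structure is optimised anew for the other kind of energy: geometries and harmonic frequencies are those of B3LYP-D3(BJ)/def2-SVP; the barriers are given at B3LYP-D3(BJ)/def2-SVP, in the gas phase, all of them; the free energies are for 298.15 K, each molecule taken as an ideal gas at 1 atm. The barriers in electronic energy are 16.9 kcal/mol for the 2-thienyl member and 15.0 kcal/mol for the hydrogen member, a gap of 1.9 kcal/mol with the hydrogen member as the lower. In free energy the calculation gives 14.7 kcal/mol for the 2-thienyl member and 13.0 kcal/mol for the hydrogen member; between the two lies a gap of 1.7 kcal/mol, the hydrogen member being the lower. From electronic energy to free energy the 2-thienyl member's barrier moves by -2.2 kcal/mol and the hydrogen member's by -2.0 kcal/mol; the hydrogen member's barrier less the 2-thienyl member's makes a gap of -1.9 kcal/mol before the change and of -1.7 kcal/mol after, a move of 0.2 kcal/mol. For the 329 pairs counted in this class, which 247 reactions make up, the sizes of the moves have these medians: 1.9 kcal/mol for a barrier, 0.2 kcal/mol for a gap; for eight of ten gaps the move is 0.4 kcal/mol or less; where the gap is called in electronic energy, in 129 pairs, the order holds in free energy in 103, turns in none and is too close to call in 26; this pair is among those counted. As for a further pair of this class, the gap in free energy is usually found within 0.4 kcal/mol of the gap in electronic energy; a barrier by itself moves by 1.9 kcal/mol in the median, at least twice as far as a gap (0.2 kcal/mol); how true the harmonic treatment is lies outside these numbers. The gap of this pair moves by 0.2 kcal/mol, which lies within the 0.4 kcal/mol that covers eight cases of ten; and the order stands: the lower barrier is the hydrogen member's in electronic energy and in free energy.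

How often such an estimate holds was counted on some computed cases of the class; for further cases it may hold less often.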